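`c1coc([C:1]2=[CH:2][CH2:5][N:4]=[N:9][CH2:7]2)n1`

The oxazole ring sits on C1, and it is the one substituent in the reaction `c1coc([C:1]2=[CH:2][CH2:5][N:4]=[N:9][CH2:7]2)n1>>c1coc([C:1]([CH:2]=[CH2:5])=[CH2:7])n1.[N:9]#[N:4]`.

As drawn, from left to right, this step is a retro-Diels-Alder loss of dinitrogen from a 3,6-dihydropyridazine to a diene.

What does the reactant hold? It is a six-membered ring of four carbons and two nitrogens, read round as C1, C2, C5, N4, N9, C7. C1 and C2 share the carbon-carbon double bond of that ring, and N4 and N9 share its nitrogen-nitrogen double bond. C5 and C7 each link one of these double bonds to the other.

What does each atom of that ring bear? C1 bears the oxazole ring, joined through the carbon that lies between the oxygen and the nitrogen of the oxazole, and it has no hydrogen. C2 bears one hydrogen. C5 and C7 are methylene carbons with two hydrogens each. N4 and N9 bear neither hydrogen nor substituent.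

Which bonds break? The two carbon-nitrogen bonds of the ring: C7-N9 breaks and C5-N4 breaks, both in the same step. The bonds of the oxazole ring stand on neither side of the change.

Which bonds change their order? C7-C1 rises to a double bond, and C2-C5 rises to a double bond. C1-C2 drops to a single bond. N4-N9 rises to a triple bond.

What is new in the products? The six-membered ring is gone, and its atoms now stand in two molecules. In the diene `[CH2:5]=[CH:2][C:1](=[CH2:7])c1ncco1`, C5 and C7 are terminal methylene ends, C2 keeps its one hydrogen, and C1 holds the oxazole ring at the branch of the chain. N4 and N9 stand apart as `N#N`, a molecule with no carbon.

B3LYP-D3(BJ)/def2-SVP for energies, geometries and harmonic frequencies alike, an ideal gas at 298.15 K and 1 atm; in this class one molecule passes through the saddle point, and barriers count from the reactant at its lowest located minimum. A Gibbs free energy of activation adds to the electronic barrier the changes in zero-point energy, thermal enthalpy and, times minus the temperature, entropy. The barrier goes from 10.4 kcal/mol in electronic energy to 8.6 kcal/mol in free energy: by -1.8 kcal/mol. By itself the entropy term is -0.2 kcal/mol: on one molecule's way to the saddle point, translation and nearly all rotation stay as they were. In the 337 reactions counted for this class the median correction is -1.9 kcal/mol, four in five from -2.3 kcal/mol to -1.3 kcal/mol; here it lies inside that range. Taking 1.9 kcal/mol off the electronic barrier of each of these reactions gave the one in free energy to within 0.6 kcal/mol in at least four cases in five: the margin to keep. What the median correction gives here, 8.5 kcal/mol, misses the computed 8.6 kcal/mol by 0.1 kcal/mol: inside the margin.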